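The bonds to be made and broken are read from the labels of the reaction as drawn: `C[S@@:9](=[N:3]C(=O)CC#N)[C:8](C)(C)[CH3:5]>>C[S:9][NH:3]C(=O)CC#N.C[C:8](C)=[CH2:5]`. As drawn, from left to right, this step is a syn elimination of a sulfilimine over five centres, the nitrogen taking the beta hydrogen, giving an alkene and a sulfenamide.

Which bonds change? H5-N3 forms. H5-C5 breaks, and C8-S9 breaks. C5-C8 rises to a double bond.

What is the reactant? It is the sulfilimine `C[S@@:9](=[N:3]C(=O)CC#N)[C:8](C)(C)[CH3:5]`, drawn with a defined configuration at S9. That sulfur carries a methyl group and C8 by single bonds, and N3 by a double bond.

What sits at the reacting carbons? C8 carries two methyl groups beside C5. C5 is itself a methyl carbon, and H5 is one of its three hydrogens.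

What sits at the nitrogen? N3 carries an acyl group: a carbonyl carbon, then a methylene carbon, then the cyano group.

What comes out? Two molecules are drawn. The sulfenamide `C[S:9][NH:3]C(=O)CC#N` has a single bond from S9 to N3, and N3 carries the former H5 beside the acyl group. The alkene `[CH2:5]=[C:8](C)C` ends in C5 as a methylene carbon.

The level is B3LYP-D3(BJ)/def2-SVP throughout, and the kind of energy is electronic; every structure stays as optimised in the gas phase; a solvent model changes the energy alone; a barrier is counted from the reactant at its lowest located minimum. For this step the calculation gives a barrier of 20.2 kcal/mol in the gas phase and of 21.6 kcal/mol in a conductor-like polarizable continuum model of toluene; the shift with the change of medium is +1.4 kcal/mol. In the class as counted, 75 steps, the median shift of the barrier is +1.7 kcal/mol; eight of ten lie between +0.7 kcal/mol and +2.5 kcal/mol; this step is one of the counted; it lies within that span. Should a further step of the class come up, the barrier in the gas phase plus 1.7 kcal/mol serves as the estimate of the one in the conductor-like model of toluene, the margin being 1.0 kcal/mol, the span's greatest distance from the median; the margin tells how well the one medium's barrier can stand in for the other's, nothing on the continuum model's accuracy; more than half of the median shift is margin here (1.0 kcal/mol of 1.7 kcal/mol): the direction carries to a further step, the size much less so. On the present step 20.2 kcal/mol plus 1.7 kcal/mol comes out at 21.9 kcal/mol; the barrier computed in the conductor-like model of toluene is 21.6 kcal/mol; the two lie 0.3 kcal/mol apart, inside the margin; with nothing added the gap would be 1.4 kcal/mol. B3LYP-D3(BJ)/def2-SVP puts this step's gas-phase barrier too low: on the same geometries ωB97M-V/def2-TZVP gives 32.3 kcal/mol.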